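`NC(=O)[C:7]([CH2:6][CH2:5][CH:3]=[CH2:1])=[CH2:8]`

C1-C8 has to form and C5-C6 has to break in `NC(=O)[C:7]([CH2:6][CH2:5][CH:3]=[CH2:1])=[CH2:8]>>NC(=O)[C:7](=[CH2:6])[CH2:8][CH2:1][CH:3]=[CH2:5]`. The step drawn here, read from left to right, is a Cope rearrangement. The molecules on the two sides of this step are the same, though atoms have changed places: the step is degenerate. The reactant is an open chain. C7 carries a primary amide group through its carbonyl carbon, a double bond to the methylene end C8, and a chain running through C6, C5 and C3 to C1. C6 and C5 are methylene carbons, C3 bears one hydrogen, and C1 is a methylene end, double-bonded to C3. The amide group on C7 is the one substituent on the reacting atoms. C1-C8 forms as a new carbon-carbon single bond, and C5-C6 breaks. C3-C5 and C6-C7 each rise to a double bond; C1-C3 and C7-C8 each drop to a single bond. The product has C6 as the methylene end on C7, C8 and C1 as the methylene carbons between C7 and C3, and C5 as the methylene end on C3. At the saddle point the six reacting atoms form a ring, a chair. The two barriers told here count from the reactant at its lowest located minimum; in this class one molecule passes through the saddle point; all at B3LYP-D3(BJ)/def2-SVP in the gas phase, the geometries and harmonic frequencies too. No vibration is ever at rest; what all of them keep at absolute zero is the zero-point energy, and its change enters the barrier. This step's barrier is 28.2 kcal/mol in electronic energy and 28.3 kcal/mol with zero-point energy: a correction of +0.1 kcal/mol. Over 506 counted steps of the class: a median correction of -1.1 kcal/mol, -1.5 kcal/mol to -0.5 kcal/mol for four in five; this step's correction lies over that range. An estimate for a further step of the class: its electronic barrier with 1.1 kcal/mol taken off, give or take 0.6 kcal/mol; at least four counted steps in five bear that out. Tried on this step: 28.2 kcal/mol with 1.1 kcal/mol taken off comes to 27.1 kcal/mol; the calculation gives 28.3 kcal/mol: 1.2 kcal/mol off, outside the margin.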